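Which bonds does the step `O=C(C(F)(F)F)[C:6]#[N+:4][S-:7].CC[C:8]#[C:3]C(=O)OC>>CC[c:8]1[c:6](C(=O)C(F)(F)F)[n:4][s:7][c:3]1C(=O)OC` make and break, and what does each reacting atom carry on either side?

Two bonds have to be made, C6-C8 and S7-C3, and no atom leaves its partner, so none has to be broken. The step drawn here, read from left to right, is a 1,3-dipolar cycloaddition of a nitrile sulfide to an alkyne.

The left side holds two molecules. The first, `O=C([C:6]#[N+:4][S-:7])C(F)(F)F`, has a chain of three reacting atoms, C6, N4 and S7: C6 is triply bonded to N4, N4 bears the formal positive charge, and S7, singly bonded to N4, bears the formal negative charge. C6 also carries a carbonyl group, and the carbon of that group bears a trifluoromethyl group. The second molecule, `CC[C:8]#[C:3]C(=O)OC`, is an alkyne with the triple bond C8-C3: C8 carries an ethyl group, and C3 carries a methyl ester group, attached through its carbonyl carbon.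

The right side holds one molecule, `CC[c:8]1[c:6](C(=O)C(F)(F)F)[n:4][s:7][c:3]1C(=O)OC`, a five-membered ring of C8, C6, N4, S7 and C3 with no formal charge on any atom. The new bond C6-C8 joins the acyl-bearing carbon of the first molecule to the ethyl-bearing carbon of the alkyne. The new bond S7-C3 joins the sulfur to the ester-bearing carbon of the alkyne. C6-N4 and C8-C3 are drawn as triple bonds on the left and as ring bonds on the right.

Reaction energies are differences between the separate, relaxed molecules of the two sides; both levels are run on one set of geometries, from B3LYP-D3(BJ)/def2-SVP; the energies are electronic, in the gas phase. This step's reaction energy is -78.8 kcal/mol at B3LYP/def2-SVP and -89.5 kcal/mol at B3LYP-D3(BJ)/def2-SVP, a shift of -10.7 kcal/mol. Over 396 counted steps of this class, shifts run from -10.6 kcal/mol to -7.0 kcal/mol in eight cases of ten, with a median of -8.8 kcal/mol; among those counted, this step lies under that span. As to a further step of the class, the estimate of the reaction energy at B3LYP-D3(BJ)/def2-SVP is the value at B3LYP/def2-SVP less 8.8 kcal/mol, with a margin of 1.8 kcal/mol, as far as that span reaches from the median; that margin is on the change of level alone. Applied to this step, the rule turns -78.8 kcal/mol into -87.6 kcal/mol (less 8.8 kcal/mol); the value computed at B3LYP-D3(BJ)/def2-SVP is -89.5 kcal/mol; the difference, 1.9 kcal/mol, is outside the margin. This step's reaction energy is better taken from ωB97M-V/def2-TZVP, which on the same geometries gives -97.5 kcal/mol.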